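Student: When somebody quotes the barrier of this cycloaddition, which number do they mean?

Tutor: Start with the drawn structures. In `C[N-:9][N+:7]#[C:2]C(F)(F)F` the carbon C2 bears a trifluoromethyl group, and N9 bears a methyl group and the formal negative charge, with N7 between them carrying the positive one. In `COC(=O)[CH:8]=[CH2:3]` the ester group sits on C8, while C3 is a plain methylene end. C2-C3 forms and N9-C8 forms, so a ring closes, giving `COC(=O)[C@@H]1CC(C(F)(F)F)=NN1C` with the ester carbon next to the methylated nitrogen.

A forecaster who saw only these structures reasoned that the trifluoromethyl group should push the dipole's frontier orbitals down, which it thought would work against an alkene that carries an ester. It reasoned further that such a dipole is high in energy and that the alkene would be open to attack, so the climb was expected to stay small. For the reaction energy the forecaster argued that two pi bonds would be traded for two sigma bonds and that the charge separation would vanish, so it expected a strong release of energy.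

Now a convention is needed: unless something else is named, an energy here is an electronic energy at ωB97M-V/def2-TZVP on geometries from B3LYP-D3(BJ)/def2-SVP in the gas phase, and a barrier is counted from the separated molecules. On that footing the saddle point stands at a barrier in electronic energy above the separated molecules at ωB97M-V/def2-TZVP//B3LYP-D3(BJ)/def2-SVP in the gas phase that comes to 2.6 kcal/mol. As to the height, the blind forecast of 11.0 kcal/mol for the barrier in electronic energy above the separated molecules at ωB97M-V/def2-TZVP//B3LYP-D3(BJ)/def2-SVP in the gas phase lies 8.4 kcal/mol over the calculated value. The product side lies at a -72.2 kcal/mol reaction energy in electronic energy between the separate, relaxed molecules of the two sides at ωB97M-V/def2-TZVP//B3LYP-D3(BJ)/def2-SVP in the gas phase. The blind forecast of -52.0 kcal/mol for the reaction energy in electronic energy between the separate, relaxed molecules of the two sides at ωB97M-V/def2-TZVP//B3LYP-D3(BJ)/def2-SVP in the gas phase lies 20.2 kcal/mol over the calculated value.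

Next, change the kind of energy. With zero-point energy, going from electronic energy to electronic energy with zero-point energy at B3LYP-D3(BJ)/def2-SVP in the gas phase moves the barrier, counted from the separated molecules, by 0.9 kcal/mol, which counts as about the same. For the enthalpy, going from electronic energy to enthalpy at B3LYP-D3(BJ)/def2-SVP in the gas phase moves the barrier, counted from the separated molecules, by 0.5 kcal/mol, which counts as about the same. The free energy is another matter: going from electronic energy to free energy (harmonic, 1 atm) at B3LYP-D3(BJ)/def2-SVP in the gas phase raises the barrier, counted from the separated molecules, by 13.9 kcal/mol. When the low modes are treated after Grimme, going from electronic energy to free energy (low modes after Grimme, 1 atm) at B3LYP-D3(BJ)/def2-SVP in the gas phase raises the barrier, counted from the separated molecules, by 14.7 kcal/mol.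

A free energy also needs a standard state, and for dissolved species that is a concentration of one mole per litre in place of a pressure of one atmosphere. Quoted that way, the same saddle point has a barrier in free energy (harmonic, 1 M) above the separated molecules at ωB97M-V/def2-TZVP//B3LYP-D3(BJ)/def2-SVP in the gas phase that comes to 14.6 kcal/mol.

Last comes the starting point of the count. The two partners can form a complex on their way to reaction, and from there the calculation finds a barrier in electronic energy above the complex of the two partners at ωB97M-V/def2-TZVP//B3LYP-D3(BJ)/def2-SVP in the gas phase that comes to 7.3 kcal/mol.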